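Start with what the drawing puts on and next to the reacting atoms, and take the reaction as it stands: `C[C@H:8](Oc1ccccc1)/[CH:1]=[CH:9]\[CH:5]=[CH2:3]>>C/[C:8](Oc1ccccc1)=[CH:1]\[CH:9]=[CH:5]/[CH3:3]`. What sits on C8? Four different groups: a methyl group, a phenoxy group, the hydrogen H8 and the chain carbon C1. C8 is a stereocentre in the reactant. The phenoxy group reaches C8 through its oxygen, and the benzene ring on that oxygen has six carbons, none of them labelled. And what stands next to C8? C1, which bears one hydrogen and is doubly bonded to C9. C9 bears one hydrogen and is singly bonded to C5. C5 bears one hydrogen and is doubly bonded to C3, and C3 is a methylene end with two hydrogens. You are looking at an open-chain conjugated diene, with the phenoxy group on the carbon just outside it.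

The step drawn here, read from left to right, is a [1,5]-sigmatropic hydrogen shift.

Now follow the atoms yourself. Where does H8 go? It starts on C8 and ends on C3, at the other end of the diene. H8-C8 breaks and H8-C3 forms, and these are the two bonds that come and go as drawn. What happens to the chain between those two atoms? Walk along it from C8 to C3. C8-C1 rises to a double bond. C1-C9 drops to a single bond. C9-C5 rises to a double bond. C5-C3 drops to a single bond. Each of the two double bonds has moved one place along the chain, toward C8. No bond between two carbons forms or breaks as drawn, and the chain keeps its atoms in the same sequence.

Does anything happen at the oxygen? The carbon-oxygen bond on C8 is a single bond on both sides, and the benzene ring is the same on both sides.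

Now read the product. C8 keeps its methyl group and its phenoxy group, it has become a double-bond carbon, and it is a stereocentre no longer. C3 bears three hydrogens, the former H8 among them, and is now a methyl group on C5. C1, C9 and C5 still bear one hydrogen each. The product is again an open-chain conjugated diene, and the phenoxy group now stands on a carbon of the diene itself, at C8.

Counted from the minimum at the reactant end of the path, the energies are electronic, at B3LYP-D3(BJ)/def2-SVP in the gas phase; how far a bond has come is measured by the share made of its change in Wiberg bond order from end to end of the path. The barrier comes to 30.8 kcal/mol, the reaction energy to -5.6 kcal/mol. The saddle point has H8-C3 at 1.42 Å (bond order 0.47) and H8-C8 at 1.43 Å (bond order 0.44). At the saddle point the two forming and breaking bonds have come 50% of their way on the mean; its class, 508 steps computed alike, has a median of 49%, with eight of ten from 47% to 51%: this step lies at the upper edge of that span. Halved at the median of their reaction energies, -3.4 kcal/mol, these steps show a median of 49% at the saddle points of the half with the lower reaction energies and of 50% in the other half: in this class the two halves do not part clearly; this step is of the half with the lower reaction energies. Three classes computed alike, in the order of their median reaction energies, each with that median and with the median of how far the bonds have come at its saddle points: a 1,3-dipolar cycloaddition of an azimine to an alkyne, 158 steps: -51.5 kcal/mol, 30%; a 1,3-dipolar cycloaddition of a sulfine (a thiocarbonyl oxide) to an alkene, 299 steps: -30.6 kcal/mol, 37%; this step's class, 508 steps: -3.4 kcal/mol, 49%. At the more reliable ωB97M-V/def2-TZVP the median reaction energy for the 1,3-dipolar cycloaddition of a sulfine to an alkene would be about -27 kcal/mol in place of -30.6 kcal/mol.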